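In `C[C:1](C)([CH2:9]O)[CH2:2][CH:5]=O>>C[C:1](C)=[CH2:2].O=[CH:5][CH2:9]O` the bond to be made is C9-C5, and the bonds to be broken are C1-C9 and C2-C5. In this step, as in every member of its class, a carbon-carbon bond forms, two carbon-carbon bonds break and a carbon-carbon single bond becomes a double bond; the members are steps that start from one molecule, all from two public data sets and recomputed here. The class takes in which changing bonds share an atom and leaves out all else in a structure; in size the members go up to 10 non-hydrogen atoms. The reactant `C[C:1](C)([CH2:9]O)[CH2:2][CH:5]=O` is an open-chain hydroxy aldehyde, and its four reacting atoms are all carbon. C1 is a quaternary carbon: it bears two methyl groups and is bonded to both C2 and C9. C2 is a methylene carbon that links C1 to C5. C5 is the aldehyde carbon, with its doubly bonded oxygen and one hydrogen. C9 is the carbon of a hydroxymethyl group, with two hydrogens and the hydroxyl oxygen. In the reactant, the chain from C5 to C9 runs through C2 and C1, and C5 and C9 share no bond. At the saddle point the reacting atoms C1, C2, C5 and C9 form a ring of four atoms. Two molecules result from the one. In isobutene, `[CH2:2]=[C:1](C)C`, C1-C2 rises to a double bond; C1 now bears only its two methyl groups beside that bond, and C2 is a methylene end. In glycolaldehyde, `O=[CH:5][CH2:9]O`, the new bond C9-C5 joins the aldehyde carbon directly to the carbon that bears the hydroxyl group. B3LYP-D3(BJ)/def2-SVP, gas phase, for energies, geometries and harmonic frequencies alike; in this class one molecule passes through the saddle point, and both barriers count from the minimum at the reactant end of the path. At absolute zero the vibrations still hold energy, the zero-point energy; its change up to the saddle point corrects the electronic barrier. This step's barrier goes from 75.5 kcal/mol in electronic energy to 72.5 kcal/mol with zero-point energy: by -3.0 kcal/mol. Over 406 counted steps of the class: a median correction of -2.8 kcal/mol, -3.8 kcal/mol to -2.0 kcal/mol for four in five; this step's correction lies inside that range. An estimate for a further step of the class: its electronic barrier with 2.8 kcal/mol taken off, give or take 1.0 kcal/mol; at least four counted steps in five bear that out. Applied here the rule yields 72.7 kcal/mol, the calculation 72.5 kcal/mol; that leaves 0.2 kcal/mol, which is inside the margin.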